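`COc1ccc([C:7]2=[CH:8][C@H:5](C)[O:2]2)cc1`

What has to happen at the bonds: O2-C5 breaks, O2-C7 rises to a double bond, C8-C5 rises to a double bond, and C7-C8 drops to a single bond. All of this stays inside one molecule, so the step has one reactant and one product, and nothing enters or leaves.

The reactant, with its labels, is `COc1ccc([C:7]2=[CH:8][C@H:5](C)[O:2]2)cc1`. It holds a four-membered ring of one oxygen and three carbons, with one double bond in the ring. Going round the ring, O2 is joined to C7, C7 to C8, C8 to C5, and C5 to O2. C7 is a doubly bonded ring carbon and carries the aryl group, a benzene ring with a methoxy group para to the point of attachment. C8 is the other doubly bonded ring carbon, and its only substituent is a hydrogen. C5 is the saturated ring carbon: it holds the methyl group and a hydrogen, and it is the one stereocentre of the molecule. O2 carries nothing beyond its two ring carbons.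

The product, with the same labels, is `COc1ccc([C:7](/[CH:8]=[CH:5]/C)=[O:2])cc1`. The ring is gone, and the molecule is an open-chain enone, an aryl ketone. The aryl group stays on C7, which is the carbonyl carbon, and O2 is the carbonyl oxygen. C8 is the alkene carbon attached to the carbonyl carbon and keeps its hydrogen. C5 is the other alkene carbon and keeps the methyl group and its hydrogen. The stereocentre at C5 is gone, and the alkene is drawn with the methyl group and C7 trans across it. The methoxy group stays para on the aryl ring.

This reaction's class has a card, which rests on 54 reactions of our own computing; each is, as drawn, a four-electron ring opening of a 2H-oxete, and has a path that joins its two ends; all of them are computed here along the path that forms the new stereogenic double bond in the (E) form, start from a 2H-oxete with two groups, one of them a methyl group, and have 10 to 16 non-hydrogen atoms in all. A barrier counts from the minimum at the reactant end of the path; all energies are electronic, at ωB97M-V/def2-TZVP//B3LYP-D3(BJ)/def2-SVP in the gas phase. On the card the middle eight tenths of the barriers run from 18.9 kcal/mol to 26.8 kcal/mol, around a median of 24.9 kcal/mol. With each member left out in turn, the median of the others misses its barrier by 2.8 kcal/mol on the mean and comes within two kcal/mol for 56% of them. Left out in its turn, this reaction is given 24.9 kcal/mol. Its calculated barrier is 25.2 kcal/mol. Against the card's middle eight tenths this barrier lies inside the span. At 0.3 kcal/mol too low, the estimate's miss is smaller than the card's mean error of 2.8 kcal/mol. At the saddle point, O2-C5 measures 1.96 Å to 2.07 Å in eight of ten of the card's reactions, 1.98 Å by the card's estimate and 1.96 Å in the calculation. As judged by how far its bonds have changed, the saddle point is central.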